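`COC(=O)[C:5](C#N)=[N+:7]=[N-:1].CS[C:8]#[CH:6]`

Start with the ring of five atoms in which the bonds change: C5, N7, N1, C8 and C6. You can find all of them in the labelled reaction, `COC(=O)[C:5](C#N)=[N+:7]=[N-:1].CS[C:8]#[CH:6]>>COC(=O)[C@:5]1(C#N)[N:7]=[N:1][C:8](SC)=[CH:6]1`. The step drawn here, read from left to right, is a 1,3-dipolar cycloaddition of a diazo compound to an alkyne.

What are you looking at on the left? The diazo compound, `COC(=O)[C:5](C#N)=[N+:7]=[N-:1]`, has a double bond from C5 to N7 and another from N7 to N1, and as drawn N7 carries a positive formal charge and N1 a negative one. The alkyne, `[CH:6]#[C:8]SC`, has a triple bond between C8 and C6, with C6 at the end of the chain. And on the right? You find one molecule, `COC(=O)[C@@:5]1(C#N)[CH:6]=[C:8](SC)[N:1]=[N:7]1`, a five-membered ring in which N7 and N1 are neighbours, drawn with no formal charges.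

Which bonds are new? C5-C6 forms, joining the diazo carbon to the terminal alkyne carbon, and N1-C8 forms, joining the end nitrogen to the other alkyne carbon. Which bonds are gone? None breaks outright in the drawing: C5-N7 drops to a single bond, and C6-C8, a triple bond on the left, is a double bond on the right. What sits at these atoms? C5 bears an ester group and a cyano group, C8 bears a methylthio group, and C6 bears one hydrogen. In the product C5 is a stereocentre, drawn as one of its two mirror forms.

Throughout this class two molecules become one; the level is B3LYP-D3(BJ)/def2-SVP in the gas phase, for geometries and harmonic frequencies too; a reaction energy here is the product side's energy less the reactant side's, taken between the separate, relaxed molecules of the two sides. In electronic energy the reaction energy is -40.3 kcal/mol, with zero-point energy -36.7 kcal/mol: this step's correction comes to +3.6 kcal/mol. Zero-point energy is what vibrations hold even at absolute zero; one molecule made from two has more vibrations than the two had together. Class aside, over 22,029 computed steps in which two molecules become one, none larger than 28 non-hydrogen atoms, around a median of +4.5 kcal/mol, four in five of the corrections lie from +3.4 kcal/mol to +5.6 kcal/mol; for a similar step of a class not counted here: add 4.5 kcal/mol to its electronic reaction energy; margin 1.1 kcal/mol. That margin comes from the classes counted, most of them cycloadditions, and holds less often outside them. Within the class, over 479 counted steps, the correction has its median at +4.5 kcal/mol; +3.7 kcal/mol to +5.4 kcal/mol holds four of five; the step told here stands under that range. The finer rule puts the reaction energy with zero-point energy of a further step of the class at its electronic reaction energy plus 4.5 kcal/mol, margin 0.9 kcal/mol, that range's farthest reach from its median; such a margin covers the correction alone and says nothing of how accurate either reaction energy is. For this step the count of molecules alone leads to -35.8 kcal/mol, the calculation to -36.7 kcal/mol: a gap of 0.9 kcal/mol, inside the count's margin of 1.1 kcal/mol. With the class known, -40.3 kcal/mol plus 4.5 kcal/mol comes to -35.8 kcal/mol, which leaves 0.9 kcal/mol to the computed -36.7 kcal/mol, inside the class's margin of 0.9 kcal/mol; on this step neither rule is the closer; a step beyond the end of the class's range that lies nearer the median can still lie inside the class's margin, which is that range's longer side.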